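`CC/[CH:1]=[N+:3](/C)[O-:4].FC[C:9]#[CH:5]>>CC[C@@H:1]1[N:3](C)[O:4][C:9](CF)=[CH:5]1`

`CC/[CH:1]=[N+:3](/C)[O-:4].FC(F)(F)C[C:9]#[CH:5]>>CC[C@H:1]1[N:3](C)[O:4][C:9](CC(F)(F)F)=[CH:5]1`

Read from left to right, both reactions drawn here are of one class: each is a 1,3-dipolar cycloaddition of a nitrone to an alkyne.

Common to the fluoro member and the trifluoromethyl member is the nitrone. Its carbon C1 carries an ethyl group and one hydrogen and is double-bonded to N3, which bears a methyl group and a formal positive charge; N3 is joined to O4, the atom with the formal negative charge. Common too is the alkyne core: C5 carries a hydrogen and is triply bonded to C9, and C9 carries a methylene carbon. In both reactions two new bonds form, C1-C5 and O4-C9, and no bond is drawn as broken. C1-N3 drops to a single bond, and C5-C9, triple in the alkyne, is drawn double in the product. The one change lies on the methylene carbon: in the fluoro member it bears a fluorine atom, in the trifluoromethyl member a trifluoromethyl group. That carbon is bonded to C9, an atom that gains a bond, and the changed group stands directly on it, one atom away from the reacting atoms. Each product is a ring of five atoms, C1, N3, O4, C9 and C5, with the methyl group on N3, the ethyl group on C1, now a stereocentre, and the fluorinated side chain on C9.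

The numbers compared are electronic energies in the gas phase; a barrier means, for both members, the height above the separated molecules; each structure is the one optimised at B3LYP-D3(BJ)/def2-SVP, whatever the level of its energy; gaps of 1.0 kcal/mol or less are left uncalled.

The fluoro member comes to a barrier of 12.1 kcal/mol at B3LYP/def2-SVP, the trifluoromethyl member to one of 13.8 kcal/mol: the fluoro member has the lower barrier, by 1.7 kcal/mol.

At B3LYP-D3(BJ)/def2-SVP the calculation gives 5.6 kcal/mol for the fluoro member and 7.0 kcal/mol for the trifluoromethyl member; between the two lies a gap of 1.4 kcal/mol, the fluoro member being the lower.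

The barriers move by -6.5 kcal/mol for the fluoro member and by -6.8 kcal/mol for the trifluoromethyl member between B3LYP/def2-SVP and B3LYP-D3(BJ)/def2-SVP; taken as the trifluoromethyl member's barrier less the fluoro member's, the gap is +1.7 kcal/mol at B3LYP/def2-SVP and +1.4 kcal/mol at B3LYP-D3(BJ)/def2-SVP, a move of 0.3 kcal/mol.

Taking the counted pairs of the class together, 266 pairs of 274 reactions, the sizes of the moves have these medians: 7.4 kcal/mol for a barrier, 0.6 kcal/mol for a gap; for eight of ten gaps the move is 1.1 kcal/mol or less; 181 of the pairs have a gap that is called at B3LYP/def2-SVP: at B3LYP-D3(BJ)/def2-SVP the order is kept in 157 of these, turned round in 2 and too close to call in 22; this pair is one of those counted.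

With a further pair of the class in view, what the gap is at B3LYP/def2-SVP serves as the estimate at B3LYP-D3(BJ)/def2-SVP, and eight of ten stay within 1.1 kcal/mol of that; a barrier by itself moves by 7.4 kcal/mol in the median, at least twice as far as a gap (0.6 kcal/mol); the 1.1 kcal/mol comes from the spread of the gaps' moves and says nothing of the error of either level.

This pair's gap moves by 0.3 kcal/mol, within the allowance of 1.1 kcal/mol; the pair's order holds: the fluoro member has the lower barrier at B3LYP/def2-SVP and at B3LYP-D3(BJ)/def2-SVP.

How often such an estimate holds was counted on some computed cases of the class; for further cases it may hold less often.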